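`COc1ccc([N:2]2[C:5](=O)[CH2:8][C:9]2(C)C)cc1`

Before any numbers, I look at the drawing. The starting material holds a four-membered ring. N2 carries a benzene ring with a methoxy group para to the nitrogen. C5, the neighbour of N2, is the carbonyl carbon. C8 is a plain methylene, and C9 carries two methyl groups and joins the ring back to N2. Written out, the step is `COc1ccc([N:2]2[C:5](=O)[CH2:8][C:9]2(C)C)cc1>>COc1ccc([N:2]=[C:5]=O)cc1.C[C:9](C)=[CH2:8]`.

As drawn, from left to right, this step is a [2+2] cycloreversion of a beta-lactam to an alkene and an isocyanate.

The ring comes apart at two bonds: C8-C5 breaks and C9-N2 breaks. C8-C9 rises to a double bond in the alkene, and N2-C5 rises to a double bond in the isocyanate.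

How high is the barrier to this? And when a colleague quotes that barrier, which number is it? Does it move with zero-point energy, with heat terms, with another method on the same geometries, with a solvent?

Let me fix the ground rules: unless something else is named, barriers are counted from the reactant at its lowest located minimum and given in electronic energy, in the gas phase, at ωB97M-V/def2-TZVP//B3LYP-D3(BJ)/def2-SVP. The calculation finds a 50.9 kcal/mol barrier in electronic energy above the reactant at its lowest located minimum at ωB97M-V/def2-TZVP//B3LYP-D3(BJ)/def2-SVP in the gas phase.

Now the kinds of energy, one at a time, for the same saddle point. With zero-point energy included, the figure is a 48.4 kcal/mol barrier in electronic energy with zero-point energy above the reactant at its lowest located minimum at ωB97M-V/def2-TZVP//B3LYP-D3(BJ)/def2-SVP in the gas phase. Enthalpy comes to a 48.5 kcal/mol barrier in enthalpy above the reactant at its lowest located minimum at ωB97M-V/def2-TZVP//B3LYP-D3(BJ)/def2-SVP in the gas phase. Free energy brings a 48.3 kcal/mol barrier in free energy (harmonic, 1 atm) above the reactant at its lowest located minimum at ωB97M-V/def2-TZVP//B3LYP-D3(BJ)/def2-SVP in the gas phase. A separate treatment of the low modes gives a 48.2 kcal/mol barrier in free energy (low modes after Grimme, 1 atm) above the reactant at its lowest located minimum at ωB97M-V/def2-TZVP//B3LYP-D3(BJ)/def2-SVP in the gas phase.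

The standard state of a free energy for a dissolved species is the reference concentration that the species is taken to have. On that basis the harmonic figure is a 48.3 kcal/mol barrier in free energy (harmonic, 1 M) above the reactant at its lowest located minimum at ωB97M-V/def2-TZVP//B3LYP-D3(BJ)/def2-SVP in the gas phase. The low-mode version is a 48.2 kcal/mol barrier in free energy (low modes after Grimme, 1 M) above the reactant at its lowest located minimum at ωB97M-V/def2-TZVP//B3LYP-D3(BJ)/def2-SVP in the gas phase. For the method behind the geometries, the barrier, counted from the reactant at its lowest located minimum, falls by 2.7 kcal/mol when free energy (low modes after Grimme, 1 M) takes the place of electronic energy at B3LYP-D3(BJ)/def2-SVP in the gas phase.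

Next I keep the structures and swap the method. Level after level on the same structures (the saddle point and the minima on both sides, from B3LYP-D3(BJ)/def2-SVP), the barrier in electronic energy above the reactant at its lowest located minimum in the gas phase reads 45.9 kcal/mol at B3LYP-D3(BJ)/def2-SVP, 42.2 kcal/mol at B3LYP-D3(BJ)/def2-TZVP, 52.0 kcal/mol at M06-2X/6-31G(d), 55.7 kcal/mol at ωB97X-D/def2-SVP and 50.9 kcal/mol at ωB97M-V/def2-TZVP.

Each method can also be set against the one that made the geometries. With B3LYP-D3(BJ)/def2-SVP as the reference, B3LYP-D3(BJ)/def2-TZVP//B3LYP-D3(BJ)/def2-SVP gives a barrier, counted from the reactant at its lowest located minimum, that is 3.7 kcal/mol lower, in electronic energy in the gas phase. Then, with B3LYP-D3(BJ)/def2-SVP as the reference, M06-2X/6-31G(d)//B3LYP-D3(BJ)/def2-SVP gives a barrier, counted from the reactant at its lowest located minimum, that is 6.1 kcal/mol higher, in electronic energy in the gas phase. Then again, with B3LYP-D3(BJ)/def2-SVP as the reference, ωB97X-D/def2-SVP//B3LYP-D3(BJ)/def2-SVP gives a barrier, counted from the reactant at its lowest located minimum, that is 9.8 kcal/mol higher, in electronic energy in the gas phase.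

Solvent comes last. The barrier, counted from the reactant at its lowest located minimum, falls by 2.7 kcal/mol on the way from the gas phase into a conductor-like polarizable continuum model of acetonitrile, at B3LYP-D3(BJ)/def2-SVP, in electronic energy. Next, the barrier, counted from the reactant at its lowest located minimum, falls by 2.9 kcal/mol on the way from the gas phase into the SMD (solvation model based on density) continuum model of acetonitrile, at B3LYP-D3(BJ)/def2-SVP, in electronic energy. Then, the barrier, counted from the reactant at its lowest located minimum, falls by 1.3 kcal/mol on the way from the gas phase into a conductor-like polarizable continuum model of toluene, at B3LYP-D3(BJ)/def2-SVP, in electronic energy.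

So where does the step lead?

The step shows a 15.7 kcal/mol reaction energy in electronic energy between the minima at the two ends of the path at B3LYP-D3(BJ)/def2-SVP in the gas phase.

It also shows a 17.2 kcal/mol reaction energy in electronic energy between the minima at the two ends of the path at ωB97M-V/def2-TZVP//B3LYP-D3(BJ)/def2-SVP in the gas phase.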